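The reaction as drawn: `CC(C)O[C:6]1=[C:8](Cl)[CH2:3][S:1](=O)(=O)[CH2:9]1>>CC(C)O[C:6]([C:8](Cl)=[CH2:3])=[CH2:9].O=[S:1]=O`.

Groups around the reacting atoms, read off the drawing. S1 is a ring atom and carries two doubly bonded oxygens, which makes the starting material a cyclic sulfone. The ring has five atoms: the sulfur and four carbons. The two ring neighbours of S1, C3 and C9, are both plain methylene carbons with nothing on them except hydrogens. C3 is joined to C8, and C8 bears the chlorine. C9 is joined to C6, and C6 bears the isopropoxy group through its oxygen. C6 and C8 are the two carbons of the ring double bond, and each of the two substituents stands on one of them, directly next to a methylene carbon.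

Now the change. C3-S1 and C9-S1 break, and S1 leaves with both its oxygens as a separate molecule, sulfur dioxide. In the carbon chain left behind, C3-C8 rises to a double bond, C6-C9 rises to a double bond, and C8-C6 drops to a single bond. The ring is gone, and C3 and C9 are now the methylene ends of an open-chain diene.

As drawn, this reaction is a cheletropic loss of sulfur dioxide from a 3-sulfolene to a diene; a card (the numbers of one class's reactions, counted together) of that class is counted over 34 such reactions that we have computed ourselves; all of them start from a 3,4-disubstituted 3-sulfolene with a chloro, methoxy, methoxycarbonyl or trifluoromethyl group on a double-bond carbon of the ring; their size: 9 to 13 non-hydrogen atoms in all. From member to member of the card the group on the other double-bond carbon changes. All energies here are electronic, at ωB97M-V/def2-TZVP//B3LYP-D3(BJ)/def2-SVP in the gas phase, and a barrier is measured from the minimum at the reactant end of the path. The card's barriers: median 33.9 kcal/mol; eight in ten from 30.8 kcal/mol to 35.3 kcal/mol. Estimating each member by the median of all the others gives a mean absolute error of 1.7 kcal/mol, and 68% of the members come out within two kcal/mol. The estimate for this reaction is 34.0 kcal/mol: the median of the members beside it. 32.4 kcal/mol is the barrier from this reaction's own calculation. This barrier lies inside the span in which eight of ten of the card's barriers lie. The estimate came out 1.6 kcal/mol too high, a miss about as large as the card's mean error of 1.7 kcal/mol. The two breaking bonds go by length on the card: the shorter of each reaction with the shorter ones, the longer with the longer; at the saddle point, the shorter breaking bond (C9-S1 here): between 2.07 Å and 2.23 Å in eight of ten of the card's reactions, 2.20 Å by the card's estimate, 2.06 Å in the calculation; the longer breaking bond (C3-S1 here): between 2.36 Å and 2.42 Å in eight of ten of the card's reactions, 2.40 Å by the card's estimate, 2.40 Å in the calculation.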